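How far along its path does the saddle point of this step lie, and does the step go with its class?

Let us start with the drawing and take it slowly: `CCC(=O)/[CH:8]=[CH:5]/[O:4][CH2:7][C:1]#[CH:6]>>CCC(=O)[C@@H:8]([CH:6]=[C:1]=[CH2:7])[CH:5]=[O:4]`.

Read the left side atom by atom. The chain begins with an ethyl group, which is joined to a carbonyl carbon, and that carbonyl carbon sits directly on C8. So C8 carries a ketone group and one hydrogen, and a double bond joins it to C5. C5 carries one hydrogen and the oxygen O4. O4 is an ether oxygen, and its other neighbour is C7, a methylene carbon with two hydrogens. C7 is joined to C1, which carries no hydrogen, and a triple bond joins C1 to C6, which carries one hydrogen and ends the chain. Along the stretch from C8 to C6, the ketone group on C8 is the one group other than hydrogen.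

Now the right side. C8 keeps its ketone group and its hydrogen, and it is now joined to C5 and to C6 as well, so it carries four different groups. C5 has become an aldehyde carbon, with O4 as its carbonyl oxygen. C6, C1 and C7 make up an allene, with C7 as its methylene end and C6 bearing its one hydrogen.

The step drawn here, read from left to right, is a propargyl Claisen-type [3,3]-sigmatropic rearrangement to an allene.

Let us go through the bonds one at a time. C8-C6 forms, and this new carbon-carbon bond joins the two ends of the stretch. O4-C7 breaks, and this separates the oxygen from the methylene carbon. C5-O4 rises to a double bond. C8-C5 drops to a single bond. C7-C1 rises to a double bond. C1-C6 drops from a triple bond to a double bond. That makes one bond that forms, one that breaks and four that change their order, all in the same step.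

In the calculation, C8, C5, O4, C7, C1 and C6 form a ring of six atoms at the saddle point, and in this transition state the ketone's carbonyl group is s-cis to the reacting C8-C5 double bond. A path was traced from that saddle point to both ends. The two bonds to watch along it are C8-C6 and O4-C7.

How far a bond has come means the share that it has made of its change in Wiberg bond order between the path's two ends; energies are electronic, at B3LYP-D3(BJ)/def2-SVP, in the gas phase, counted from the minimum at the reactant end of the path. 30.6 kcal/mol is the barrier, -17.4 kcal/mol the reaction energy. At the saddle point C8-C6 measures 2.19 Å (bond order 0.33) and O4-C7 measures 1.82 Å (bond order 0.50). 39%: so far, on the mean, the two forming and breaking bonds have come at the saddle point; over 190 steps of the class, computed alike, the median is 38%, and the middle eight tenths run from 35% to 41%: this step lies inside that span. Cut in two at their median reaction energy, -24.2 kcal/mol, these steps part so: the more downhill half has its saddle points at a median of 37%, the other half at 40%: in this class the bonds have come less far at the saddle points of the more downhill steps; this step is of the less downhill half. From class to class: of the 154 classes computed alike, the third whose median reaction energies are the most downhill (-108.0 kcal/mol to -35.0 kcal/mol) has its classes' saddle points at a median of 26%, the middle third 39%, the third at the uphill end (-10.0 kcal/mol to +38.3 kcal/mol) 51%; this step's class, at -24.2 kcal/mol, is of the middle third; for related steps textbooks know this direction, the more downhill the earlier the saddle point, as the Hammond postulate. Within 3 points of the median of this step's class: there lie eight of ten or more of its steps, and so much a next step of the class has to allow for; less far the more downhill that next step is.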